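What could the forecaster see? It could see the drawn structures, the bonds that change, the level, the medium and the question, and it could see no number of the calculation. Take that seat yourself and read the step as drawn: `C[N+:1](=[CH2:4])[N-:5]C(=O)C(F)(F)F.C/[CH:6]=[CH:7]\C=O>>C[N:1]1[CH2:4][C@@H:6](C)[C@@H:7](C=O)[N:5]1C(=O)C(F)(F)F`.

The step drawn here, read from left to right, is a 1,3-dipolar cycloaddition of an azomethine imine to an alkene.

Partner A is `[CH2:4]=[N+:1](C)[N-:5]C(=O)C(F)(F)F`, which bears N1, C4 and N5, and partner B is `C/[CH:6]=[CH:7]\C=O`, which bears C6 and C7.

What can you read off the drawing? In partner A, N1 carries a methyl group and stands between the methylene end C4 and N5, and N5 bears the trifluoroacetyl group. In partner B, C6 carries a methyl group, C7 carries the formyl group, and a double bond joins the two. Two bonds form, C4-C6 and N5-C7. C4-N1 drops to a single bond, and C6-C7 drops to a single bond. The product holds a five-membered ring.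

How did the reasoning go from there? The forecaster reasoned that the trifluoroacetyl group would pull electron density out of N5 and leave it a poor nucleophile. It reasoned that the aldehyde would polarise the double bond and make C6 the electrophilic end. The forecaster judged that this pairing of the ends would run against the natural polarity. The two bonds should then form very unevenly. The barrier should then be somewhat above that of a pair with well-suited ends. The forecaster guessed one figure for that barrier. At the transition state C4-C6 should be a fairly developed bond, while N5-C7 should still be long. The forecaster concluded that the transition state would lie early because the reaction would be strongly exothermic and one bond would be barely begun.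

Now open the calculation. The structure in question is the exo transition state, s-cis at the carbonyl group on C7. The saddle point has a single imaginary frequency of 382i cm-1.

Where do the two ends of the new ring stand? Begin at the carbon end, where you find a C4-C6 distance of 2.04 Å at the transition state. The forecast of 2.15 Å for C4-C6 turned out 0.11 Å too long, which counts as a hit. Then the nitrogen end shows an N5-C7 distance of 2.44 Å. The forecast of 2.55 Å for N5-C7 turned out 0.11 Å too long, which counts as a hit. For scale, set beside them a C4-C6 distance of 1.54 Å at the product end of the path and an N5-C7 distance of 1.46 Å.

How far have these bonds come in electronic terms? The bond orders are of Wiberg's kind, in the IAO basis and the charges are IAO charges, at B3LYP-D3(BJ)/def2-SVP. The saddle point carries a bond order of 0.45 for C4-C6 at the transition state and a bond order of 0.20 for N5-C7. Beside these you read a bond order of 1.34 for C4-N1 and a bond order of 1.44 for C6-C7. C4-C6 has covered 45% of the way to its product bond order, and N5-C7 has covered 21% of the way to its product bond order. On average the two forming bonds stand at 33% of their change in bond order. The blind forecast that the transition state would be early holds: the transition state is early.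

What does the motion across the saddle look like? Of the stretching of the two forming bonds in the imaginary mode, C4-C6 makes up 93%. Along the path C4-C6 changes before N5-C7, and the path runs in one stage.

Which orbital pairing stands closer? The gap from the HOMO of partner B to the LUMO of partner A at B3LYP-D3(BJ)/def2-SVP, 4.5 eV, is smaller than the gap from the HOMO of partner A to the LUMO of partner B at B3LYP-D3(BJ)/def2-SVP, 4.9 eV.

Now you can turn to the energies, and you need the convention first: unless something else is named, barriers are counted from the separated molecules and given in electronic energy, in the gas phase, at ωB97M-V/def2-TZVP//B3LYP-D3(BJ)/def2-SVP. What does it cost to bring each molecule into its shape at the saddle point? Partner A pays an electronic distortion energy of partner A of 15.9 kcal/mol at B3LYP-D3(BJ)/def2-SVP in the gas phase. Partner B pays an electronic distortion energy of partner B of 9.6 kcal/mol at B3LYP-D3(BJ)/def2-SVP in the gas phase. Against these stands an electronic interaction energy of -21.6 kcal/mol between the two distorted partners at the transition state at B3LYP-D3(BJ)/def2-SVP in the gas phase.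

What does the whole step deliver? The calculation arrives at a reaction energy of -42.9 kcal/mol between the separate, relaxed molecules of the two sides, in electronic energy at ωB97M-V/def2-TZVP//B3LYP-D3(BJ)/def2-SVP in the gas phase.

And how high is the climb? With the geometry's own method you meet a barrier that comes to 4.0 kcal/mol above the separated molecules, in electronic energy at B3LYP-D3(BJ)/def2-SVP in the gas phase. The answer on the convention of this case is a barrier that comes to 11.2 kcal/mol above the separated molecules, in electronic energy at ωB97M-V/def2-TZVP//B3LYP-D3(BJ)/def2-SVP in the gas phase. The blind forecast of 15.0 kcal/mol for the barrier in electronic energy above the separated molecules at ωB97M-V/def2-TZVP//B3LYP-D3(BJ)/def2-SVP in the gas phase turned out 3.8 kcal/mol too high.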